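`C[C@H:1]1[CH:7]=[C:9](Cl)[CH2:2][N:3]=[N:6]1>>C/[CH:1]=[CH:7]/[C:9](Cl)=[CH2:2].[N:3]#[N:6]`

`C[C@@H:1]1[CH:7]=[C:9](C(F)(F)F)[CH2:2][N:3]=[N:6]1>>C/[CH:1]=[CH:7]/[C:9](C(F)(F)F)=[CH2:2].[N:3]#[N:6]`

One class holds both reactions shown: taken from left to right as drawn, either one is a retro-Diels-Alder loss of dinitrogen from a 3,6-dihydropyridazine to a diene.

A single substituent separates the two structures: the group on C9 is a chlorine atom in the chloro member and a trifluoromethyl group in the trifluoromethyl member. On the left-hand side of each reaction stands one molecule, a six-membered ring running through C1, C7, C9, C2, N3 and N6, with double bonds between C7 and C9 and between N3 and N6. On the right-hand side stand two molecules: an open-chain diene that carries C1, C7, C9 and C2, and dinitrogen, built from N3 and N6. In both members, C1-N6 and C2-N3 break, and the ring is gone. C1-C7 rises to a double bond, C9-C2 rises to a double bond, and N3-N6 rises to a triple bond. C7-C9 drops to a single bond. The changed group stands on C9 on both sides of each reaction. C9 is itself an atom whose bonds change, through C7-C9 and C9-C2, and it is an end of neither broken bond. Its neighbour C2 is an end of C2-N3; C1, an end of C1-N6, lies two bonds from C9, through C7.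

A difference of 1.0 kcal/mol or less is too close to call; above that, the lower reaction energy is the more negative or less positive one; the structures of reactants and products were optimised once, in the gas phase, and both media use them; the four reaction energies are electronic energies, computed at B3LYP-D3(BJ)/def2-SVP; right-hand side less left-hand side, taken between the separate, relaxed molecules of the two sides: that is either member's reaction energy.

The chloro member has a reaction energy of -33.6 kcal/mol in the gas phase, the trifluoromethyl member one of -31.0 kcal/mol: a difference of 2.6 kcal/mol, and the chloro member lies lower.

Taken in a conductor-like polarizable continuum model of toluene, the reaction energy is -32.0 kcal/mol in the chloro member's case and -29.2 kcal/mol in the trifluoromethyl member's, so that the chloro member lies 2.8 kcal/mol lower.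

The difference, the trifluoromethyl member's reaction energy less the chloro member's, is itself a reaction energy: that of a formal exchange, the trifluoromethyl member's reaction run forwards and the chloro member's run backwards.

The step from the gas phase to the conductor-like model of toluene changes the reaction energy of the chloro member by +1.6 kcal/mol and that of the trifluoromethyl member by +1.8 kcal/mol; that takes the difference from +2.6 kcal/mol to +2.8 kcal/mol: a change of 0.2 kcal/mol.

Within the class (315 counted pairs from 253 reactions), by size, reaction energies shift by 1.7 kcal/mol in the median and differences change by 0.2 kcal/mol; eight in ten differences change by no more than 0.4 kcal/mol; for the 240 pairs that can be ranked in the gas phase, the ranking in the conductor-like model of toluene is the same in 233, reversed in none and too close to call in 7; that count includes this pair.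

On a further pair from this class, take the difference as it stands in the gas phase and use that value in the conductor-like model of toluene: eight pairs out of ten stay within 0.4 kcal/mol; the lower member stays the lower in 233 of 240 pairs that can be ranked; one reaction energy alone shifts by 1.7 kcal/mol in the median, at least double the 0.2 kcal/mol of a difference; agreement between the two settings is counted; the accuracy of the continuum model is a separate matter.

Held against that rule, this pair's difference changes by 0.2 kcal/mol, within the rule's 0.4 kcal/mol; the chloro member stays the lower member, in the gas phase and in the conductor-like model of toluene.

How often such an estimate holds was counted on some computed cases of the class; for further cases it may hold less often.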